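`O=C(C(F)(F)F)[C:7]#[N+:5][S-:6].CC[C:8](C1CC1)=[O:4]`

C7-C8 and S6-O4 are the two bonds that have to be made in this step: `O=C(C(F)(F)F)[C:7]#[N+:5][S-:6].CC[C:8](C1CC1)=[O:4]>>CC[C@:8]1(C2CC2)[C:7](C(=O)C(F)(F)F)=[N:5][S:6][O:4]1`.

As drawn, from left to right, this step is a 1,3-dipolar cycloaddition of a nitrile sulfide to a carbonyl group. This way round is one of two ways in which these two partners could add; calculation alone does not settle which way such partners take in an experiment.

What are the two molecules on the left? The first is `O=C([C:7]#[N+:5][S-:6])C(F)(F)F`. Its open chain runs from C7 through N5 to S6, with a triple bond C7-N5, a positive formal charge on N5 and a negative formal charge on the terminal S6. C7 carries a trifluoroacetyl group, whose carbonyl carbon bears the trifluoromethyl group. The second molecule is `CC[C:8](=[O:4])C1CC1`, an ethyl cyclopropyl ketone. C8 is its carbonyl carbon and O4 its carbonyl oxygen, and C8 bears the ethyl group and the cyclopropyl group.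

What stands on the right? One molecule, `CC[C@@:8]1(C2CC2)[O:4][S:6][N:5]=[C:7]1C(=O)C(F)(F)F`, with no formal charge on any atom. It contains a five-membered ring. That ring is closed by the atoms C8, C7, N5, S6 and O4, in this sequence, with O4 joined back to C8.

Which bonds are lost? The drawing has none that comes apart entirely. C7-N5, triple on the left, stands as a double bond on the right, and C8-O4 drops to a single bond.

What sits at the reacting atoms on the right? C8 has four neighbours: C7, O4, the ethyl group and the cyclopropyl group. It is drawn with one defined configuration. C7 is bonded to C8, N5 and the trifluoroacetyl carbonyl carbon, and S6 is bonded to N5 and O4.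

By reaction energy is meant the difference between the separate, relaxed molecules of the two sides; electronic energies in the gas phase are used throughout; only the level of the energy changes: the geometries are those of B3LYP-D3(BJ)/def2-SVP. This step's reaction energy is -17.4 kcal/mol at B3LYP-D3(BJ)/def2-SVP and -18.0 kcal/mol at B3LYP-D3(BJ)/def2-TZVP: the reaction energy shifts by -0.6 kcal/mol. Within the class, over 63 counted steps, the same change of level shifts the reaction energy by +2.9 kcal/mol in the median, by +2.2 kcal/mol to +3.5 kcal/mol in eight of ten; not among those counted, this step lies under that span. On a further step of the class, its reaction energy at B3LYP-D3(BJ)/def2-SVP plus 2.9 kcal/mol stands for the one at B3LYP-D3(BJ)/def2-TZVP, with a margin of 0.7 kcal/mol, that span's farthest reach from its median; what the margin covers is the shift's spread among the counted steps, not the error of either level. This step by the rule: -17.4 kcal/mol plus 2.9 kcal/mol comes to -14.5 kcal/mol; the calculation at B3LYP-D3(BJ)/def2-TZVP has -18.0 kcal/mol, a gap of 3.5 kcal/mol, outside the margin. On the same geometries the more reliable ωB97M-V/def2-TZVP gives this step a reaction energy of -30.4 kcal/mol.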